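Student: The same two molecules can join in two orientations here; which bonds does each orientation make, and how high is each barrier?

Start with what is drawn. The first molecule, `[CH:2]#[N+:1][NH-:9]`, is a chain of three atoms. Its ends are C2, a carbon with one hydrogen, and N9, a nitrogen with one hydrogen and the formal negative charge. Between them stands N1 with the formal positive charge. The second molecule, `CC(C)(C)/[CH:5]=[CH:3]/[N+](=O)[O-]`, is an alkene. C3 bears the nitro group and C5 bears the tert-butyl group.

The three-atom chain can lie across the double bond in two ways, and in each the reacting atoms make a ring of five at the transition state. On the nitro-bearing carbon at carbon path, C2-C3 forms and N9-C5 forms, giving `CC(C)(C)[C@@H:5]1[NH:9][N:1]=[CH:2][C@H:3]1[N+](=O)[O-]`. On the nitro-bearing carbon at nitrogen path, C2-C5 forms and N9-C3 forms, giving `CC(C)(C)[C@H:5]1[CH:2]=[N:1][NH:9][C@@H:3]1[N+](=O)[O-]`. In both products C3-C5 drops to a single bond, C2-N1 drops from a triple to a double bond, and the ring is drawn with five atoms.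

What would one say from the structures alone? A forecaster reasoned that C2 should be the nucleophilic end of the chain, and it thought N9 would be the poorer nucleophile despite its formal charge. It reasoned that the nitro group should make C5, the carbon remote from it, the electrophilic site of the alkene. To the forecaster, C3 would carry the developing negative charge next to the nitro group. Pairing C2 with C5 should then be the good electronic match. The forecaster thought that the tert-butyl group would not overturn this, since both ends of the chain would bring only a hydrogen-bearing atom. The forecaster expected that the nitro-bearing carbon at nitrogen path would win by a moderate margin.

For the energies, barriers are counted from the separated molecules; unless something else is named they are given in electronic energy, in the gas phase, at ωB97M-V/def2-TZVP//B3LYP-D3(BJ)/def2-SVP. On the question of the ordering, the blind forecast that the nitro-bearing carbon at nitrogen path would have the lower barrier does not hold: the barrier in electronic energy above the separated molecules at ωB97M-V/def2-TZVP//B3LYP-D3(BJ)/def2-SVP in the gas phase on the nitro-bearing carbon at carbon path, 3.3 kcal/mol, is lower than that on the nitro-bearing carbon at nitrogen path, 4.7 kcal/mol. The blind forecast of 3.0 kcal/mol for the gap by which the nitro-bearing carbon at nitrogen path would lie below the other, both barriers taken in electronic energy above the separated molecules at ωB97M-V/def2-TZVP//B3LYP-D3(BJ)/def2-SVP in the gas phase, came out 4.4 kcal/mol too large.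

In the calculation, the nitro-bearing carbon at carbon path is favoured over the nitro-bearing carbon at nitrogen path, of the paths computed, and the barrier in electronic energy above the separated molecules at ωB97M-V/def2-TZVP//B3LYP-D3(BJ)/def2-SVP in the gas phase of the nitro-bearing carbon at carbon path lies 1.4 kcal/mol below that of the nitro-bearing carbon at nitrogen path.

Now to the two transition states themselves. A word on terms: bond orders are Wiberg bond orders in the IAO basis and charges are IAO charges, at B3LYP-D3(BJ)/def2-SVP. On their position along the path, the transition state is early in both paths. Side by side, the two paths are about the same in the mean share of their change in bond order that the two forming bonds have made and the charge on C2, all at the transition state. How evenly do the changing bonds move in each? Here the synchronicity at the transition state of the nitro-bearing carbon at nitrogen path, 0.73, is smaller than that at the transition state of the nitro-bearing carbon at carbon path, 0.90. The alkene carbons can be looked at too. One saddle point has C3 with a charge of -0.14 e at the transition state of the nitro-bearing carbon at carbon path and C5 with a charge of -0.09 e. The other has C3 with a charge of -0.13 e at the transition state of the nitro-bearing carbon at nitrogen path and C5 with a charge of -0.11 e.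

The products are the next thing to ask about: the reaction energy in electronic energy between the separate, relaxed molecules of the two sides at ωB97M-V/def2-TZVP//B3LYP-D3(BJ)/def2-SVP in the gas phase on the nitro-bearing carbon at carbon path, -67.8 kcal/mol, is higher than that on the nitro-bearing carbon at nitrogen path, -71.3 kcal/mol. And with the energies taken from the method of the geometries, the barrier in electronic energy above the separated molecules at B3LYP-D3(BJ)/def2-SVP in the gas phase on the nitro-bearing carbon at nitrogen path, 1.0 kcal/mol, and that on the nitro-bearing carbon at carbon path, 0.1 kcal/mol, are about the same.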